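The groups at the reacting atoms can be read off `COC(=O)[c:6]1[cH:8][cH:9]o[cH:7]1.FC(F)C[CH:3]=[O:4]>>COC(=O)[C:6]1=[CH:8][C@H:9]2O[C@@H:7]1[C@@H:3](CC(F)F)[O:4]2`. In the furan ring the ester group stands on C6, which lies next to C7 and C8. C7, C8 and C9 each carry a hydrogen, and the ring oxygen joins C7 to C9. In the aldehyde, C3 carries a hydrogen and the difluoroethyl chain, and O4 is its double-bonded oxygen.

Which bonds change? The step drawn here, read from left to right, is a hetero-Diels-Alder reaction of a diene with a heterodienophile. Two bonds form, C7-C3 and C9-O4. C3-O4 drops to a single bond and C6-C8 rises to a double bond. At the transition state the reacting atoms form a ring of six atoms, on an endo path.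

What could be expected from these structures? The forecaster reasoned that the ester group on C6 would draw electron density out of the diene and make it a poorer partner. The forecaster judged the aldehyde to carry no strong activator. The difluoroethyl chain should sharpen the electrophilicity of C3 only slightly. The forecaster concluded that an unactivated aldehyde and a deactivated furan would both push the barrier up. The forecaster reasoned that trading two pi bonds for two sigma bonds would drive the step forward. That drive should be partly cancelled by the loss of the furan ring and by the strength of the carbon-oxygen pi bond. The step should thus end downhill in electronic energy.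

How high is the barrier? Unless something else is named, an energy here is an electronic energy at ωB97M-V/def2-TZVP on geometries from B3LYP-D3(BJ)/def2-SVP in the gas phase and a barrier is counted from the separated molecules. The calculation finds a 23.8 kcal/mol barrier in electronic energy above the separated molecules at ωB97M-V/def2-TZVP//B3LYP-D3(BJ)/def2-SVP in the gas phase. The blind forecast of 29.0 kcal/mol for the barrier in electronic energy above the separated molecules at ωB97M-V/def2-TZVP//B3LYP-D3(BJ)/def2-SVP in the gas phase proved 5.2 kcal/mol too high.

What does the kind of energy do to that figure? Zero-point energy brings a 25.9 kcal/mol barrier in electronic energy with zero-point energy above the separated molecules at ωB97M-V/def2-TZVP//B3LYP-D3(BJ)/def2-SVP in the gas phase. The enthalpy of activation is the heat content of the transition state minus that of the reactants. Enthalpy then stands at a 25.0 kcal/mol barrier in enthalpy above the separated molecules at ωB97M-V/def2-TZVP//B3LYP-D3(BJ)/def2-SVP in the gas phase. Free energy comes out as a 40.4 kcal/mol barrier in free energy (harmonic, 1 atm) above the separated molecules at ωB97M-V/def2-TZVP//B3LYP-D3(BJ)/def2-SVP in the gas phase. Treating the low modes after Grimme yields a 40.8 kcal/mol barrier in free energy (low modes after Grimme, 1 atm) above the separated molecules at ωB97M-V/def2-TZVP//B3LYP-D3(BJ)/def2-SVP in the gas phase. With the standard state changed, the harmonic treatment gives a 38.5 kcal/mol barrier in free energy (harmonic, 1 M) above the separated molecules at ωB97M-V/def2-TZVP//B3LYP-D3(BJ)/def2-SVP in the gas phase. The low-mode treatment then gives a 38.9 kcal/mol barrier in free energy (low modes after Grimme, 1 M) above the separated molecules at ωB97M-V/def2-TZVP//B3LYP-D3(BJ)/def2-SVP in the gas phase.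

From where is the climb counted? The two partners can also start as a complex, and from there the calculation has a 30.5 kcal/mol barrier in electronic energy above the complex of the two partners at ωB97M-V/def2-TZVP//B3LYP-D3(BJ)/def2-SVP in the gas phase. The same zero carries a 33.4 kcal/mol barrier in free energy (low modes after Grimme, 1 atm) above the complex of the two partners at ωB97M-V/def2-TZVP//B3LYP-D3(BJ)/def2-SVP in the gas phase. Counted from the complex of the two partners the barrier in electronic energy at B3LYP-D3(BJ)/def2-SVP in the gas phase is 10.2 kcal/mol higher than counted from the separated molecules. The depth of the complex is no sharp number here: in a double-zeta basis close partners borrow each other's basis functions, and that lowers both the complex and the transition state by a few kcal/mol against the separated molecules.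

Where does the step lead? The two sides have a -0.4 kcal/mol reaction energy in electronic energy between the separate, relaxed molecules of the two sides at ωB97M-V/def2-TZVP//B3LYP-D3(BJ)/def2-SVP in the gas phase. The blind forecast of -7.0 kcal/mol for the reaction energy in electronic energy between the separate, relaxed molecules of the two sides at ωB97M-V/def2-TZVP//B3LYP-D3(BJ)/def2-SVP in the gas phase proved 6.6 kcal/mol too low. The path has a 9.0 kcal/mol reaction energy in electronic energy between the minima at the two ends of the path at ωB97M-V/def2-TZVP//B3LYP-D3(BJ)/def2-SVP in the gas phase. It also has a 14.7 kcal/mol reaction energy in electronic energy between the minima at the two ends of the path at B3LYP-D3(BJ)/def2-SVP in the gas phase.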